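Which bonds change in this step, and how high is its barrier? The reactant `COC[c:10]1[c:5]([O:6][CH2:4][CH:1]=[CH2:9])[cH:3]c[cH:7][cH:12]1` carries two substituents on neighbouring carbons of a benzene ring. C5 bears O6, which is linked through the methylene carbon C4 to the alkene carbons C1 and C9, with C9 as the terminal methylene. C10 bears the methoxymethyl group and carries no hydrogen. C3 stands next to C5 and C12 stands next to C10, and each of these two ring carbons bears a hydrogen. The product is `COC[C@:10]1([CH2:9][CH:1]=[CH2:4])[C:5](=[O:6])[CH:3]=C[CH:7]=[CH:12]1`. The step drawn here, read from left to right, is a Claisen-type [3,3]-sigmatropic rearrangement of an allyl vinyl or allyl aryl ether, sulfide or amine.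

The allyl unit is bonded to oxygen at one end in the reactant and to carbon at the other end in the product. C10-C9 forms between the substituted ring carbon and the terminal methylene carbon, and O6-C4 breaks. Within the allyl unit, C4-C1 rises to a double bond and C1-C9 drops to a single bond. In the ring, C5-O6 rises to a double bond, C10-C5, C12-C10 and C5-C3 each drop to a single bond, and C7-C12 rises to a double bond. At the saddle point C10, C5, O6, C4, C1 and C9 form a ring of six atoms in a boat shape, and C12-C10, C5-C3 and C7-C12 lie outside it.

New in the product is a ring ketone, a cyclohexadienone with six ring carbons. Its carbonyl carbon is C5. C10 is a quaternary stereocentre bearing the methoxymethyl group and the allyl chain through C9, whose far end, C4, is a terminal methylene.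

Geometries from B3LYP-D3(BJ)/def2-SVP; on them electronic energies in the gas phase, barriers from the reactant at its lowest located minimum. This step's barrier is 46.8 kcal/mol at M06-2X/def2-TZVP and 45.1 kcal/mol at ωB97M-V/def2-TZVP: it moves by -1.7 kcal/mol. For that change the class's median is -1.1 kcal/mol over 2,091 steps computed alike; eight of ten lie between -1.6 kcal/mol and -0.2 kcal/mol; this step lies under the lower end of that span. In eight of ten or more of these steps the class's median, added to the barrier at M06-2X/def2-TZVP, gave the barrier at ωB97M-V/def2-TZVP to within 0.9 kcal/mol: on a next step of the class computed alike allow for that much. Held against this step: the sum, 45.7 kcal/mol, lies 0.6 kcal/mol from the barrier at ωB97M-V/def2-TZVP, 45.1 kcal/mol: inside the allowance.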